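In the furan `Br[c:7]1[cH:6][cH:3][cH:4]o1` the bromine sits on C7, one of the two ring carbons next to the ring oxygen; the other, C4, carries a hydrogen. In the ketone `C=CC(=O)[CH:9]=[CH2:1]` two vinyl arms flank one carbonyl group, and C9 of the reacting arm is bonded directly to the carbonyl carbon, with the methylene end C1 beyond it. C7-C1 forms and C4-C9 forms, so a new carbocycle closes and the oxygen becomes a bridge in `C=CC(=O)[C@H:9]1[CH2:1][C@:7]2(Br)[CH:6]=[CH:3][C@H:4]1O2`. Inside the former furan, C6-C3 rises to a double bond while C7-C6 and C3-C4 drop to single bonds, and in the reacting arm C9-C1 drops to a single bond. The second vinyl arm is drawn unchanged on both sides. At the saddle point the reacting atoms make a ring of six, in an exo arrangement with the enone s-cis.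

The forecaster reasoned that the carbonyl group makes the reacting arm a good partner for the furan. It thought the spectator vinyl arm would dilute that help. The bromine was expected to dampen the furan as a diene, and the exo approach was expected to forgo a contact that an endo approach would have. The forecaster concluded that the barrier would be moderate. For the reaction energy it reasoned that giving up the furan ring for a bridged bicycle should leave a clearly negative value of limited size.

As a convention, what follows is electronic energy at ωB97M-V/def2-TZVP on geometries from B3LYP-D3(BJ)/def2-SVP in the gas phase wherever nothing else is named, with each barrier counted from the separated molecules. The calculation finds a barrier in electronic energy above the separated molecules at ωB97M-V/def2-TZVP//B3LYP-D3(BJ)/def2-SVP in the gas phase that comes to 17.3 kcal/mol. On the height of this climb, the blind forecast of 23.0 kcal/mol for the barrier in electronic energy above the separated molecules at ωB97M-V/def2-TZVP//B3LYP-D3(BJ)/def2-SVP in the gas phase was 5.7 kcal/mol too high. The product side closes with a -17.6 kcal/mol reaction energy in electronic energy between the separate, relaxed molecules of the two sides at ωB97M-V/def2-TZVP//B3LYP-D3(BJ)/def2-SVP in the gas phase. The blind forecast of -13.0 kcal/mol for the reaction energy in electronic energy between the separate, relaxed molecules of the two sides at ωB97M-V/def2-TZVP//B3LYP-D3(BJ)/def2-SVP in the gas phase was 4.6 kcal/mol too high.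

The same saddle point carries other values in other kinds of energy. Zero-point energy is the vibrational energy that a molecule keeps even in its lowest vibrational state. With this term included the computed result is a barrier in electronic energy with zero-point energy above the separated molecules at ωB97M-V/def2-TZVP//B3LYP-D3(BJ)/def2-SVP in the gas phase that comes to 18.5 kcal/mol. Next comes a barrier in enthalpy above the separated molecules at ωB97M-V/def2-TZVP//B3LYP-D3(BJ)/def2-SVP in the gas phase that comes to 17.8 kcal/mol. The harmonic treatment yields a barrier in free energy (harmonic, 1 atm) above the separated molecules at ωB97M-V/def2-TZVP//B3LYP-D3(BJ)/def2-SVP in the gas phase that comes to 31.4 kcal/mol. With the low modes handled differently, the step has a barrier in free energy (low modes after Grimme, 1 atm) above the separated molecules at ωB97M-V/def2-TZVP//B3LYP-D3(BJ)/def2-SVP in the gas phase that comes to 32.0 kcal/mol. Changing the standard state as well leaves a barrier in free energy (low modes after Grimme, 1 M) above the separated molecules at ωB97M-V/def2-TZVP//B3LYP-D3(BJ)/def2-SVP in the gas phase that comes to 30.1 kcal/mol.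

Turning to the level of theory, the barrier in electronic energy above the separated molecules in the gas phase, always with the saddle point and the minima on both sides as optimised at B3LYP-D3(BJ)/def2-SVP, comes to 13.6 kcal/mol at B3LYP-D3(BJ)/def2-SVP, 14.3 kcal/mol at M06-2X/6-31G(d), 17.4 kcal/mol at M06-2X/def2-TZVP, 16.8 kcal/mol at ωB97X-D/def2-SVP and 17.3 kcal/mol at ωB97M-V/def2-TZVP. Against the level of the geometries, in electronic energy in the gas phase, the change from B3LYP-D3(BJ)/def2-SVP to M06-2X/def2-TZVP//B3LYP-D3(BJ)/def2-SVP raises the barrier, counted from the separated molecules, by 3.8 kcal/mol. Likewise, in electronic energy in the gas phase, the change from B3LYP-D3(BJ)/def2-SVP to ωB97X-D/def2-SVP//B3LYP-D3(BJ)/def2-SVP raises the barrier, counted from the separated molecules, by 3.2 kcal/mol. The medium comes at the end: going from the gas phase to the SMD (solvation model based on density) continuum model of toluene at B3LYP-D3(BJ)/def2-SVP, in electronic energy, moves the barrier, counted from the separated molecules, by 0.5 kcal/mol, which counts as about the same. For the other solvent, going from the gas phase to the SMD (solvation model based on density) continuum model of acetonitrile at B3LYP-D3(BJ)/def2-SVP, in electronic energy, lowers the barrier, counted from the separated molecules, by 1.8 kcal/mol.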